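`[H]/N=C1/[C:6](C)=[C:7]([NH2:1])[CH:3]1C`

Which bond at C3 gives way when this four-membered ring comes apart, and what does each choice cost?

Starting structure, same for both paths: `[H]/N=[C:9]1/[C:6](C)=[C:7]([NH2:1])[CH:3]1C`. It is a cyclobutene ring. C3 is the ring carbon with a hydrogen and a methyl group. C3 has two ring neighbours: C7, which bears the amino group, and C9, the carbon of the exocyclic imine. C6 carries a methyl group, is double-bonded to C7 and sits between C7 and C9. The fork is at C3.

Path 2, with labels: `[H]/N=C1/[C:6](C)=[C:7]([NH2:1])[CH:3]1C>>[H]/N=C1/[C:6](C)([C-:7]=[NH2+:1])[CH:3]1C`. Here C3-C7 breaks and C3-C6 forms. C3 moves over from C7 to C6, so the four-membered ring contracts to a three-membered one made of C3, C6 and C9. C7 ends up outside the ring, attached to C6, and is drawn with a negative formal charge next to a positively charged nitrogen N1. The reacting atoms C3, C6 and C7 make a ring of three at the transition state.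

Path 1, with labels: `[H]/N=[C:9]1/[C:6](C)=[C:7](N)[CH:3]1C>>C[C:6](/[C:7](N)=[CH:3]/C)=[C:9]=N`. Here C3-C9 breaks and nothing new forms. The ring opens to a chain. C3-C7 rises to a double bond, C7-C6 drops to a single bond, and C9-C6 rises to a double bond, which leaves C9 with two cumulated double bonds, one to C6 and one to nitrogen. The four ring atoms are the reacting atoms.

Questions to carry along. How stretched are the changing bonds at each saddle point? Where on its path does each transition state lie? How high is each barrier, and where does each product end up?

Geometry of path 2 to begin with: C3-C7 at the transition state of path 2, 2.25 Å, is longer than C3-C6, 1.98 Å. A note on bookkeeping: the bond orders are of Wiberg's kind, in the IAO basis, at B3LYP-D3(BJ)/def2-SVP. In those terms, on average the two forming and breaking bonds stand at 65% of their change in bond order at the transition state of path 2, and the calculation gives a synchronicity of 0.86 at the transition state of path 2. As for position, the transition state of path 2 is late.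

Now path 1. The saddle point has C3-C9 at 2.18 Å at the transition state of path 1. As for position, the transition state of path 1 is central.

Convention for the energies: unless something else is named, an energy here is an electronic energy at ωB97M-V/def2-TZVP on geometries from B3LYP-D3(BJ)/def2-SVP in the gas phase, and a barrier is counted from the minimum at the reactant end of the path.

Where do the products sit? The calculation finds that the reaction energy in electronic energy between the minima at the two ends of the path at ωB97M-V/def2-TZVP//B3LYP-D3(BJ)/def2-SVP in the gas phase on path 1, 11.9 kcal/mol, is lower than that on path 2, 52.6 kcal/mol.

Now the barriers, counted from the common reactant. The calculation finds that from path 1 to path 2 the barrier in electronic energy above the minimum at the reactant end of the path at ωB97M-V/def2-TZVP//B3LYP-D3(BJ)/def2-SVP in the gas phase goes up by 38.2 kcal/mol, from 34.3 kcal/mol to 72.5 kcal/mol.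

How do the barriers look at the level of the geometries? There the calculation gives a barrier on path 2 of 72.7 kcal/mol in electronic energy above the minimum at the reactant end of the path at B3LYP-D3(BJ)/def2-SVP in the gas phase. For the ring opening it gives a barrier on path 1 of 30.4 kcal/mol in electronic energy above the minimum at the reactant end of the path at B3LYP-D3(BJ)/def2-SVP in the gas phase.

Verdict for my notes: path 1 is favoured over path 2, of the paths computed.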